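`C[Si](C)(C)[N:3]=[N+:5]=[N-:1].COC[CH:8]=[CH2:6]>>COC[C@H:8]1[N:3]([Si](C)(C)C)[N:5]=[N:1][CH2:6]1`

`C[Si](C)(C)[N:3]=[N+:5]=[N-:1].O=[N+]([O-])[CH:8]=[CH2:6]>>C[Si](C)(C)[N:3]1[N:5]=[N:1][CH2:6][C@@H:8]1[N+](=O)[O-]`

Read from left to right, both reactions drawn here are of one class: each is a 1,3-dipolar cycloaddition of an azide to an alkene.

One group is all that separates the two drawings: C8 of the alkene carries a methoxymethyl group in the methoxymethyl member and a nitro group in the nitro member. The azide partner in both is trimethylsilyl azide, a chain of three nitrogens: N3 bears the silicon, N5 stands in the middle with a formal plus charge, and N1 stands at the end with a formal minus charge. The alkene partner is allyl methyl ether in the methoxymethyl member and nitroethene in the nitro member; in each, C8 is double-bonded to the methylene end, C6. Two bonds form in both reactions: N3-C8 and N1-C6. N3-N5 drops to a single bond. C8-C6 drops to a single bond. The changed group sits directly on C8, an atom that gains a bond: it is attached through carbon in the methoxymethyl member, with its oxygen the next atom out, and through nitrogen in the nitro member. Each product is a ring of five atoms, N3, N5, N1, C6 and C8, with the silicon still on N3, a double bond between N5 and N1, and the changed group still on C8.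

No structure is optimised anew in the solvent model: the geometries are the gas-phase ones; the numbers compared are electronic energies at B3LYP-D3(BJ)/def2-SVP; a gap is called only where it is larger than 1.0 kcal/mol; the two barriers have the same kind of zero: the separated molecules.

The methoxymethyl member comes to a barrier of 16.5 kcal/mol in the gas phase, the nitro member to one of 10.1 kcal/mol: the two lie 6.4 kcal/mol apart, and the nitro member has the lower barrier.

The barriers in a conductor-like polarizable continuum model of acetonitrile are 17.7 kcal/mol for the methoxymethyl member and 12.8 kcal/mol for the nitro member; the nitro member's is the lower by 4.9 kcal/mol.

From the gas phase to the conductor-like model of acetonitrile the methoxymethyl member's barrier moves by +1.2 kcal/mol and the nitro member's by +2.7 kcal/mol; the gap, the nitro member's barrier less the methoxymethyl member's, goes from -6.4 kcal/mol to -4.9 kcal/mol: a move of 1.5 kcal/mol.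

Taking the counted pairs of the class together, 490 pairs of 505 reactions, the median size of a barrier's move is 1.4 kcal/mol, that of a gap's move 0.5 kcal/mol; 1.1 kcal/mol or less is the move of eight gaps in ten; of the 278 pairs whose gap is called in the gas phase, the order in the conductor-like model of acetonitrile is the same in 228, the reverse in none and too close to call in 50; the count takes in this pair too.

Should a further pair of this class come up, take the gap in the gas phase as the estimate of the gap in the conductor-like model of acetonitrile, usually to within 1.1 kcal/mol; the barriers themselves move at least twice as far: 1.4 kcal/mol in the median against 0.5 kcal/mol; how true the continuum model is lies outside these numbers.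

The gap of this pair moves by 1.5 kcal/mol, which lies beyond the 1.1 kcal/mol that covers eight cases of ten; and the order stands: the lower barrier is the nitro member's in the gas phase and in the conductor-like model of acetonitrile.

How often such an estimate holds was counted on some computed cases of the class; for further cases it may hold less often.

On the same geometries the more reliable ωB97M-V/def2-TZVP gives gas-phase barriers of 22.1 kcal/mol for the methoxymethyl member and 17.2 kcal/mol for the nitro member.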